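Start with the frontier orbital energies of the two molecules, which need names. Partner A is `N#CC[Se:9]CC#N`, which bears Se9, and partner B is `[O:1]=[C:6]([O:5][OH:4])c1ccc(Cl)cc1`, which bears O1, O4, O5, C6 and H4. Partner A has the HOMO of partner A at -7.1 eV at B3LYP-D3(BJ)/def2-SVP and the LUMO of partner A at -1.4 eV at B3LYP-D3(BJ)/def2-SVP. Partner B has the HOMO of partner B at -7.3 eV at B3LYP-D3(BJ)/def2-SVP and the LUMO of partner B at -2.1 eV at B3LYP-D3(BJ)/def2-SVP.

Now the step as drawn: `N#CC[Se:9]CC#N.Clc1ccc([C:6](=[O:1])[O:5][OH:4])cc1>>N#CC[Se:9](CC#N)=[O:4].Clc1ccc([C:6]([OH:1])=[O:5])cc1`.

The step drawn here, read from left to right, is an oxidation of a selenide to the selenoxide by a peracid.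

Reading the drawing: Se9 carries two methylene groups, each ending in a cyano group, and has no oxygen on the left. On partner B, C6 bears O1 and O5 and is attached to a ring with a chlorine on it; O5 is joined to O4, and O4 carries H4. Two bonds form, Se9-O4 and H4-O1, and two break, O4-H4 and O4-O5. O5-C6 rises to a double bond and C6-O1 drops to a single bond. H4 ends on O1, O4 on Se9.

Which partner hands electrons to which? How far has each of these bonds come at the transition state, and do the oxygen transfer and the hydrogen shift run as separate events?

On the orbitals, the gap from the HOMO of partner A to the LUMO of partner B at B3LYP-D3(BJ)/def2-SVP, 5.0 eV, is smaller than the gap from the HOMO of partner B to the LUMO of partner A at B3LYP-D3(BJ)/def2-SVP, 5.9 eV. By bond order is meant the Wiberg bond order in the IAO basis, by charge the IAO charge, at B3LYP-D3(BJ)/def2-SVP. Charges give a second look at the electrons: the calculation has Se9 with a charge of 0.21 e at the reactant end of the path and Se9 with a charge of 0.59 e at the transition state. The oxygen in transit carries O4 with a charge of -0.34 e at the reactant end of the path and O4 with a charge of -0.49 e at the transition state. The oxygen that stays on C6 carries O5 with a charge of -0.16 e at the reactant end of the path and O5 with a charge of -0.35 e at the transition state.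

Now the saddle point itself. The optimised structure has 2.18 Å for Se9-O4 and 1.60 Å for H4-O1 and 1.02 Å for O4-H4 and 1.85 Å for O4-O5. For comparison, the oxygen-oxygen bond starts from an O4-O5 distance of 1.42 Å at the reactant end of the path, and the bond to hydrogen starts from an O4-H4 distance of 0.99 Å.

How far along is each bond? Se9-O4 has made 41% of its change in bond order at the transition state, and O4-O5 has made 51% of its change in bond order. On the hydrogen side, H4-O1 has made 14% of its change in bond order, and O4-H4 has made 11% of its change in bond order. On average the four forming and breaking bonds stand at 29% of their change in bond order, and the transition state is early. As for the sequence, along the path Se9-O4 changes before H4-O1, and along the path O4-O5 changes before O4-H4. Along the path H4-O1 and O4-H4 change together, and along the path the bonds change in one stage.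

What does it cost to bend each molecule into that shape? Unless the sentence names something else, read every energy as electronic energy at PBE0-D3(BJ)/def2-TZVP on geometries from B3LYP-D3(BJ)/def2-SVP in the gas phase and every barrier as measured from the separated molecules. The electronic distortion energy of partner A at B3LYP-D3(BJ)/def2-SVP in the gas phase, 3.2 kcal/mol, is smaller than that of partner B, 28.7 kcal/mol. The other side of the ledger is an electronic interaction energy of -23.9 kcal/mol between the two distorted partners at the transition state at B3LYP-D3(BJ)/def2-SVP in the gas phase.

How high is the climb, then? The calculation puts it at a barrier of 12.0 kcal/mol at PBE0-D3(BJ)/def2-TZVP//B3LYP-D3(BJ)/def2-SVP in the gas phase, in electronic energy, above the separated molecules. The step ends with a -29.8 kcal/mol reaction energy at PBE0-D3(BJ)/def2-TZVP//B3LYP-D3(BJ)/def2-SVP in the gas phase, in electronic energy, between the separate, relaxed molecules of the two sides.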